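Methyl, carbonyl and hydroxy groups sit on or next to the reacting atoms of `C=[CH:3]C.C[C:6](=O)[N:7](O)O>>C=[C:3](C)[C:6](C)=O.O[NH:7]O`. Sorted by what happens to the bonds, this step stands with steps that start from two molecules, from a public data set, recomputed alike, in which likewise a carbon-carbon bond forms, a hydrogen-nitrogen bond forms, a carbon-hydrogen bond breaks and a carbon-nitrogen bond breaks. In the steps of one class the same bonds change and the same ones share an atom; the members have at most 10 non-hydrogen atoms. Propene, `C=[CH:3]C`, takes part through its central carbon C3, which carries a methyl group, the methylene group joined to it by the double bond, and the hydrogen H3. The second molecule, `C[C:6](=O)[N:7](O)O`, is an acetamide. Its carbonyl carbon C6 bears a methyl group and the carbonyl oxygen and is joined to the nitrogen N7, which carries two hydroxy groups and no hydrogen as drawn. Each of C3, C6 and N7 has three neighbours in the reactants. Four bonds change. C3-H3 breaks in propene and N7-C6 breaks in the acetamide, one bond in each molecule. C6-C3 forms and N7-H3 forms, and each of these new bonds joins an atom of propene to an atom of the acetamide. At the saddle point the reacting atoms C3, H3, N7 and C6 form a ring of four atoms. In the ketone `C=[C:3](C)[C:6](C)=O`, C3 bears the acetyl group in place of H3. In `O[NH:7]O`, N7 bears the former H3 in place of the acetyl group, beside its two hydroxy groups. Geometries from B3LYP-D3(BJ)/def2-SVP; on them electronic energies in the gas phase, barriers from the separated molecules. This step's barrier reads 63.0 kcal/mol at B3LYP/def2-SVP and 56.0 kcal/mol at B3LYP-D3(BJ)/def2-SVP, a move by -7.0 kcal/mol. In its class, 130 steps computed alike, the same change comes to -6.1 kcal/mol in the median and to between -7.7 kcal/mol and -4.8 kcal/mol in eight of ten: this step lies inside that span. For a next step of this class computed alike, add the class's median to its barrier at B3LYP/def2-SVP and allow 1.6 kcal/mol either way for the barrier at B3LYP-D3(BJ)/def2-SVP: it held in eight of ten or more of these steps. If nothing is added, this step's barrier at B3LYP/def2-SVP is 7.0 kcal/mol off the one at B3LYP-D3(BJ)/def2-SVP; the sum with the median, 56.9 kcal/mol, is 0.9 kcal/mol off, within the allowance. This step is one of the 130 steps counted.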